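Begin at the reactant end of the path, before any bond has started to change: there is one molecule here, with every ring still closed. The reaction as drawn is `COC(=O)[C:5]1=[C:7](C(F)F)[C@@H:6]2[CH:3]=[CH:4][C@H:2]1[CH2:8][CH2:9]2>>COC(=O)[c:5]1[c:7](C(F)F)[cH:6][cH:3][cH:4][cH:2]1.[CH2:8]=[CH2:9]`.

The step drawn here, read from left to right, is a retro-Diels-Alder loss of an alkene from a bicyclooctadiene to an arene.

What does the reactant look like? Two bridgehead carbons, C2 and C6, each carry one hydrogen. Three bridges of two carbons each run between them. In the first bridge, C5 is bonded to C2, C7 is bonded to C6, and a double bond joins C5 and C7. In the second, C4 is bonded to C2, C3 is bonded to C6, and a double bond joins C3 and C4. In the third, C8 is bonded to C2, C9 is bonded to C6, and a single bond joins C8 and C9.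

What sits on or next to the reacting atoms? C5 carries the methyl ester group and C7 carries the difluoromethyl group. The ester group therefore stands one bond away from C2, and the difluoromethyl group stands one bond away from C6. C3 and C4 carry one hydrogen each. C8 and C9 carry two hydrogens each and no other group.

Which bonds break? There are two, C6-C9 and C2-C8, one at each bridgehead. The drawing shows no new connection between any two atoms.

What becomes of C8 and C9? They are the two carbons of the alkene `[CH2:8]=[CH2:9]`. C8-C9 rises to a double bond.

What becomes of the other six ring carbons? C5, C7, C6, C3, C4 and C2 already form a six-membered ring in the reactant, and that ring stays closed as the ring of the arene `COC(=O)[c:5]1[cH:2][cH:4][cH:3][cH:6][c:7]1C(F)F`. C6-C7, C6-C3, C5-C2 and C2-C4 are single bonds as drawn in the reactant, and each gains double-bond character. C7-C5 and C4-C3, double as drawn in the reactant, stand in the product as ring bonds of the arene. The ester group stays on C5 and the difluoromethyl group stays on C7, now on neighbouring ring carbons of the arene.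

A bond's progress is the share made of its change in Wiberg bond order from end to end of the path; the energies, electronic, in the gas phase, at B3LYP-D3(BJ)/def2-SVP, count from the minimum at the reactant end of the path. The step has a barrier of 29.7 kcal/mol and a reaction energy of -3.2 kcal/mol. The saddle point in numbers: C6-C9 2.12 Å (bond order 0.45) and C2-C8 2.09 Å (bond order 0.48).

On the mean the two breaking bonds have come 51% of their way at the saddle point; the 108 steps of its class computed alike show a median of 51%, eight of ten between 49% and 52%: this step lies at that median. Halved at the median of their reaction energies, -5.2 kcal/mol, these steps show a median of 50% at the saddle points of the more downhill half and of 52% in the other half: in this class the bonds have come less far at the saddle points of the more downhill steps; this step is of the less downhill half. Its class beside two others computed alike, in the order of their median reaction energies; each gives that median and the median of how far the bonds have come at the saddle points: 228 steps of the kind a 1,3-dipolar cycloaddition of a nitrone to an alkyne: -43.2 kcal/mol, 31%; 53 steps of the kind a [2+2] cycloaddition of a ketene with an alkene to a cyclobutanone: -28.4 kcal/mol, 41%; this step's own class, 108 steps: -5.2 kcal/mol, 51%. Within 2 points of the median of this step's class: there lie eight of ten or more of its steps, and so much a next step of the class has to allow for; less far the more downhill that next step is. On the same geometries the more reliable ωB97M-V/def2-TZVP gives this step a barrier of 36.4 kcal/mol and a reaction energy of +2.3 kcal/mol. Whether the step is uphill or downhill therefore depends on the level. At ωB97M-V/def2-TZVP the median reaction energy for this step's class would be about 0 kcal/mol in place of -5.2 kcal/mol.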